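I take `COC[C:8]1=[CH:4][C@H:3]2O[C@@H:5]1[CH:9]=[CH:7]2>>COC[C:8]#[CH:4].o1[cH:3][cH:7][cH:9][cH:5]1` and start with the bonds: C3-C4 and C5-C8 have to break, and no new bond has to form. The step drawn here, read from left to right, is a retro-Diels-Alder loss of an alkyne from a 7-oxanorbornadiene to a furan.

I read the left side. C3 and C5 are linked through the oxygen, and each of them also holds one of the two bonds that must go. C8 carries the methoxymethyl group. C4 carries a hydrogen. Between C7 and C9 lies a double bond.

Now the right side. C8-C4 becomes a triple bond, and the alkyne leaves with the methoxymethyl group still on C8. C3-C7 rises to a double bond. C9-C5 rises to a double bond. C7-C9 drops to a single bond. The oxygen stays on C3 and C5, and that ring is the furan.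

I have one saddle point to think about. How high is it? How far does that number differ from level to level? What separates the two sides in energy?

The saddle point and the minima on both sides were optimised at B3LYP-D3(BJ)/def2-SVP, and every other level is a single point on those geometries. The level is B3LYP-D3(BJ)/def2-SVP in the gas phase and the energies are given in electronic energy, unless something else is named; a barrier is counted from the reactant at its lowest located minimum.

I take the shifts one level at a time, ahead of any barrier. To start, in electronic energy in the gas phase, the change from B3LYP-D3(BJ)/def2-SVP to B3LYP/6-31G(d)//B3LYP-D3(BJ)/def2-SVP moves the barrier, counted from the reactant at its lowest located minimum, by 0.7 kcal/mol, which counts as about the same. Next, in electronic energy in the gas phase, the change from B3LYP-D3(BJ)/def2-SVP to M06-2X/def2-TZVP//B3LYP-D3(BJ)/def2-SVP raises the barrier, counted from the reactant at its lowest located minimum, by 1.3 kcal/mol. Then, in electronic energy in the gas phase, the change from B3LYP-D3(BJ)/def2-SVP to ωB97M-V/def2-TZVP//B3LYP-D3(BJ)/def2-SVP raises the barrier, counted from the reactant at its lowest located minimum, by 5.1 kcal/mol. And for the remaining level, in electronic energy in the gas phase, the change from B3LYP-D3(BJ)/def2-SVP to ωB97X-D/def2-SVP//B3LYP-D3(BJ)/def2-SVP raises the barrier, counted from the reactant at its lowest located minimum, by 7.0 kcal/mol.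

With the shifts in hand, I turn to the barriers themselves, in the same order of levels. On the geometries optimised at B3LYP-D3(BJ)/def2-SVP, the saddle point's and those of the minima on both sides, the barrier in electronic energy above the reactant at its lowest located minimum in the gas phase comes to 36.3 kcal/mol at B3LYP-D3(BJ)/def2-SVP, 37.0 kcal/mol at B3LYP/6-31G(d), 37.5 kcal/mol at M06-2X/def2-TZVP, 41.4 kcal/mol at ωB97M-V/def2-TZVP and 43.3 kcal/mol at ωB97X-D/def2-SVP.

Now the reaction energies. I write down a 13.9 kcal/mol reaction energy in electronic energy between the separate, relaxed molecules of the two sides at B3LYP-D3(BJ)/def2-SVP in the gas phase to begin. Next stands a 9.5 kcal/mol reaction energy in electronic energy between the separate, relaxed molecules of the two sides at B3LYP/6-31G(d)//B3LYP-D3(BJ)/def2-SVP in the gas phase. Then comes an 11.0 kcal/mol reaction energy in electronic energy between the separate, relaxed molecules of the two sides at M06-2X/def2-TZVP//B3LYP-D3(BJ)/def2-SVP in the gas phase. After that I note a 15.5 kcal/mol reaction energy in electronic energy between the separate, relaxed molecules of the two sides at ωB97M-V/def2-TZVP//B3LYP-D3(BJ)/def2-SVP in the gas phase. My list closes with an 18.5 kcal/mol reaction energy in electronic energy between the separate, relaxed molecules of the two sides at ωB97X-D/def2-SVP//B3LYP-D3(BJ)/def2-SVP in the gas phase.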